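As drawn, a methyl group and a nitro group sit on the two reacting carbons of one molecule, and an allyl group sits on the nitrogen of the other: `C=CC[N+:8](=[CH2:2])[O-:9].C/[CH:1]=[CH:7]/[N+](=O)[O-]>>C=CC[N:8]1[CH2:2][C@H:7]([N+](=O)[O-])[C@@H:1](C)[O:9]1`. As drawn, from left to right, this step is a 1,3-dipolar cycloaddition of a nitrone to an alkene. The nitrone `C=CC[N+:8](=[CH2:2])[O-:9]` has a double bond between its methylene end C2 and N8. N8 carries the allyl group and the formal positive charge, while O9, singly bonded to N8, carries the formal negative charge. In the alkene `C/[CH:1]=[CH:7]/[N+](=O)[O-]`, C1 bears a methyl group and one hydrogen, and C7 bears a nitro group and one hydrogen; these two groups stand on opposite sides of the double bond between C1 and C7. The double bond of the allyl group is drawn unchanged on both sides of the reaction, as is the nitro group. The reacting atoms of the nitrone are C2, N8 and O9, and those of the alkene are C7 and C1. Two bonds form between the molecules. C2-C7 forms between the methylene end of the nitrone and the carbon bearing the nitro group. O9-C1 forms between the nitrone oxygen and the carbon bearing the methyl group. C2-N8 drops to a single bond, and C7-C1 drops to a single bond. At the saddle point the reacting atoms form a ring of five atoms, and the transition state is endo. The product `C=CC[N:8]1[CH2:2][C@H:7]([N+](=O)[O-])[C@@H:1](C)[O:9]1` contains a new five-membered ring made up of N8, C2, C7, C1 and O9. In it, N8 is a neutral ring nitrogen bearing the allyl group, O9 is a neutral ring oxygen, and C7 and C1 are stereocentres drawn with defined configuration. Both barriers are electronic energies in the gas phase, counted from the complex of the two partners, on geometries from B3LYP-D3(BJ)/def2-SVP. The two molecules first bind to a complex that lies 13.7 kcal/mol below them at B3LYP-D3(BJ)/def2-SVP; the saddle point lies above that complex and 3.0 kcal/mol below the separated molecules: hence the barriers here count from the complex. The depth of the complex is no sharp number here: in a double-zeta basis close partners borrow each other's basis functions, and that lowers both the complex and the transition state by a few kcal/mol against the separated molecules. This step's barrier is 10.7 kcal/mol at B3LYP-D3(BJ)/def2-SVP and 12.4 kcal/mol at ωB97M-V/def2-TZVP: it moves by +1.7 kcal/mol. Among the 386 steps of its class computed alike the median move is +2.8 kcal/mol; between +1.4 kcal/mol and +4.1 kcal/mol lie eight of ten: this step lies inside that span. In eight of ten or more of these steps the class's median, added to the barrier at B3LYP-D3(BJ)/def2-SVP, gave the barrier at ωB97M-V/def2-TZVP to within 1.4 kcal/mol: on a next step of the class computed alike allow for that much. For this step the sum is 13.5 kcal/mol and the barrier at ωB97M-V/def2-TZVP 12.4 kcal/mol: 1.1 kcal/mol apart, within the allowance; without the median added the miss is 1.7 kcal/mol; this step is one of the 386 steps counted.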